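`C[Si](C)(C)OC/[CH:9]=[O+:8]/[BH3-:3]`

H3-C9 has to form and B3-H3 has to break. The whole change is drawn as `C[Si](C)(C)OC/[CH:9]=[O+:8]/[BH3-:3]>>C[Si](C)(C)OC[CH2:9][O:8][BH2:3]`.

On the left, boron B3 bears three hydrogens, H3 among them, and is bound to O8. B3 carries a formal negative charge. O8 carries a formal positive charge and is double-bonded to C9. C9 holds one hydrogen of its own and is joined to a methylene carbon, and that carbon leads through an oxygen to a silicon atom with three methyl groups.

On the right, both formal charges are gone. C9 holds the former H3 along with its own hydrogen, and B3 bears two hydrogens. C9-O8 drops to a single bond. B3-O8 is drawn single on both sides. The methylene carbon, the oxygen beside it, the silicon atom and its three methyl groups are drawn alike on both sides.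

The step drawn here, read from left to right, is a hydride shift from boron to carbon in the Lewis adduct of a borane and a carbonyl compound.

Two matters are open: what it costs to carry H3 from B3 to C9, and where on that way the transition state stands. The level is B3LYP-D3(BJ)/def2-SVP in the gas phase and the energies are given in electronic energy, unless something else is named; a barrier is counted from the minimum at the reactant end of the path. The bond orders are of Wiberg's kind, in the IAO basis. The path runs in one stage.

How high is the barrier to moving H3 from B3 to C9? The climb comes out as a 14.1 kcal/mol barrier in electronic energy above the minimum at the reactant end of the path at B3LYP-D3(BJ)/def2-SVP in the gas phase. Right beside it stands a 12.5 kcal/mol barrier in electronic energy above the minimum at the reactant end of the path at ωB97M-V/def2-TZVP//B3LYP-D3(BJ)/def2-SVP in the gas phase.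

Where does the transition state lie on the way from B3 to C9? The transition state lies at 1% of the stretch of the path in which the bonds change.

How far has the bond change gone at that saddle point? The two forming and breaking bonds have made 6% of their change in bond order at the transition state, on average: by that measure (under 40% early, over 60% late) it is early; where it lies on the way, in per cent of the stretch, is another measure.

H3 is the atom to watch from here on, and C9 and B3 are its two neighbours. What do H3-C9 and B3-H3 show further along the path? At 26% of the stretch of the path in which the bonds change the electronic energy at B3LYP-D3(BJ)/def2-SVP in the gas phase is 11.5 kcal/mol above the minimum at the reactant end of the path, with H3-C9 at 1.75 Å (bond order 0.21), B3-H3 at 1.29 Å (0.68).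

And what do the same two bonds show further along still? At 77% of that stretch the energy is -13.5 kcal/mol, with H3-C9 at 1.13 Å (bond order 0.81), B3-H3 at 1.79 Å (0.10).

At 77% of that stretch the path is not yet at its end: the energy there lies 25.6 kcal/mol above the minimum at the product end of the path. The step carries a reaction energy of -39.1 kcal/mol in electronic energy between the minima at the two ends of the path at B3LYP-D3(BJ)/def2-SVP in the gas phase.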